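A forecaster working blind saw the drawn structures, the list of changing bonds, the level and the medium, and saw no number from the calculation. The step as drawn is `[H]/N=[C:3](N)\[C:5](N)=[CH:8]/[C:4](C)=O>>[H]/N=[C:3](/N)[C:4](C)=O.N[C:5]#[CH:8]`. In the reactant, C3 carries an imine nitrogen and an amino group and is joined to C5. C5 carries a second amino group and is joined by a double bond to C8, and C8 is joined to C4, the carbonyl carbon that also bears the methyl group. On the product side, C3 is joined directly to C4 in `[H]/N=[C:3](/N)[C:4](C)=O`, while C5 and C8 share the triple bond of `[CH:8]#[C:5]N`. Reading the two sides against each other, C3-C4 forms, while C3-C5 and C4-C8 break. Two bonds are lost and one is made, and the two-carbon unit with its amino group leaves as a separate molecule.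

The forecaster pictured C3 moving from C5 to C4 during the cutting of C4-C8, in one four-center fragmentation. The forecaster reasoned that nothing in the molecule offered a polar or allowed shortcut. The forecaster argued that the cost of the step would come from C3 being partly bonded to two centers at once. The forecaster judged that the substituents would bring no real relief from that cost. The forecaster reasoned that the loss of conjugation along the chain would make the step run uphill. The forecaster concluded that an uphill step of this kind would have a late transition state, with the alkyne close to formed. The barrier was expected to lie in the range of concerted sigma-bond metatheses. The forecaster expected C3-C5 to be stretched at the saddle point and C3-C4 to be still long yet clearly bonding.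

The first question is the height of the climb. For energies, unless something else is named, an energy here is an electronic energy at ωB97M-V/def2-TZVP on geometries from B3LYP-D3(BJ)/def2-SVP in the gas phase, and a barrier is counted from the minimum at the reactant end of the path. With the saddle point and the minima on both sides kept as optimised at B3LYP-D3(BJ)/def2-SVP, the barrier in electronic energy above the minimum at the reactant end of the path in the gas phase comes to 97.0 kcal/mol at B3LYP-D3(BJ)/def2-SVP, 93.9 kcal/mol at M06-2X/def2-TZVP and 94.3 kcal/mol at ωB97M-V/def2-TZVP. The blind forecast of 68.0 kcal/mol for the barrier in electronic energy above the minimum at the reactant end of the path at ωB97M-V/def2-TZVP//B3LYP-D3(BJ)/def2-SVP in the gas phase lies 26.3 kcal/mol under the calculated value. The step as a whole comes with a 42.8 kcal/mol reaction energy in electronic energy between the minima at the two ends of the path at ωB97M-V/def2-TZVP//B3LYP-D3(BJ)/def2-SVP in the gas phase.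

Next comes the geometry of the bonds that change. The bond that C3 gives up, C3-C5, has a C3-C5 distance of 1.52 Å at the reactant end of the path and a C3-C5 distance of 2.20 Å at the transition state. The forecast of 2.12 Å for C3-C5 is 0.08 Å shorter than the calculated value and counts as a hit. The new bond, C3-C4, has a C3-C4 distance of 1.53 Å at the product end of the path and a C3-C4 distance of 1.89 Å at the transition state. The forecast of 2.05 Å for C3-C4 is 0.16 Å longer than the calculated value. The other bond that breaks, C4-C8, has a C4-C8 distance of 1.46 Å at the reactant end of the path and a C4-C8 distance of 1.55 Å at the transition state.

Lengths alone leave open how far each bond has changed in electronic terms. Here, by bond order is meant the Wiberg bond order in the IAO basis, by charge the IAO charge, at B3LYP-D3(BJ)/def2-SVP. The optimised structure has a C3-C4 bond order of 0.53 at the transition state, a C3-C5 bond order of 0.22 and a C4-C8 bond order of 0.85. The link between the two carbons of the leaving unit shows a C5-C8 bond order of 1.94. The atom that changes partners carries 0.25 e on C3 at the reactant end of the path and then 0.14 e on C3 at the transition state. The carbon that ends in the triple bond with C5 carries -0.31 e on C8 at the reactant end of the path and then -0.15 e on C8 at the transition state. Expressed as progress, C3-C4 stands at 56% of its change in bond order, and C3-C5 stands at 77% of its change in bond order. C4-C8 stands at 25% of its change in bond order. On average the three forming and breaking bonds stand at 53% of their change in bond order, and the calculation assigns the step a synchronicity of 0.74 at the transition state. As to the place of the saddle point along the path, the blind forecast that the transition state would be late does not hold: the transition state is central.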